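`O=[N+]([O-])/[CH:2]=[CH:8]/[CH:9]=[CH2:7].O=C(C(F)(F)F)[CH:3]=[CH2:6]>>O=C(C(F)(F)F)[C@@H:3]1[C@H:2]([N+](=O)[O-])[CH:8]=[CH:9][CH2:7][CH2:6]1`

`C/[CH:2]=[CH:8]/[CH:9]=[CH2:7].O=C(C(F)(F)F)[CH:3]=[CH2:6]>>C[C@@H:2]1[CH:8]=[CH:9][CH2:7][CH2:6][C@@H:3]1C(=O)C(F)(F)F`

Each of the two reactions drawn here, read from left to right, is a Diels-Alder reaction.

Both reactions share one dienophile, `[CH2:6]=[CH:3]C(=O)C(F)(F)F`. Its double bond C6-C3 has a methylene end at C6, and C3 carries the trifluoroacetyl group, a ketone carbonyl whose carbon also bears a trifluoromethyl group. Both dienes are built on the same chain of four carbons, C2, C8, C9 and C7, with double bonds C8-C2 and C7-C9 joined by the single bond C9-C8, and C7 is a methylene end. Two bonds form in each reaction, C7-C6 and C2-C3, and the drawing marks none as broken. C8-C2, C7-C9 and C6-C3 each drop to a single bond, and C9-C8 rises to a double bond. The one change between the two reactions sits on C2. The nitro member has a nitro group there, with its nitrogen bonded directly to C2 and carrying a formal positive charge, and with a formal negative charge on one oxygen. The methyl member has a methyl group on the same carbon. The varied group therefore stands directly on a reacting atom, the diene end that bonds to C3. Each product is a cyclohexene whose six ring atoms are C2, C8, C9, C7, C6 and C3, with its double bond at C9-C8. The varied group on C2 and the trifluoroacetyl group on C3 stand on neighbouring ring atoms, and both of these carbons are drawn as stereocentres.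

A barrier means, for both members, the height above the separated molecules; two barriers that lie 1.0 kcal/mol or less apart count as too close to call; both levels use one set of geometries, optimised at B3LYP-D3(BJ)/def2-SVP; the numbers compared are electronic energies in the gas phase.

For the nitro member the barrier at B3LYP-D3(BJ)/def2-SVP is 6.5 kcal/mol, for the methyl member it is 2.7 kcal/mol; between the two lies a gap of 3.8 kcal/mol, the methyl member being the lower.

The nitro member's barrier stands at 14.4 kcal/mol and the methyl member's at 10.8 kcal/mol at ωB97M-V/def2-TZVP: the methyl member has the lower barrier, by 3.6 kcal/mol.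

Between B3LYP-D3(BJ)/def2-SVP and ωB97M-V/def2-TZVP the two barriers move by +7.9 kcal/mol (the nitro member) and +8.1 kcal/mol (the methyl member): the gap (the methyl member's barrier less the nitro member's) goes from -3.8 kcal/mol to -3.6 kcal/mol and so moves by 0.2 kcal/mol.

Taking the counted pairs of the class together, 3,504 pairs of 3,747 reactions, 6.8 kcal/mol is the median size of a barrier's move and 0.4 kcal/mol that of a gap's; eight of ten gaps move by 0.8 kcal/mol or less; of the 2,050 pairs whose gap is called at B3LYP-D3(BJ)/def2-SVP, the order at ωB97M-V/def2-TZVP is the same in 1,708, the reverse in 3 and too close to call in 339; this pair is among those counted.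

With a further pair of the class in view, the gap at B3LYP-D3(BJ)/def2-SVP stands for the gap at ωB97M-V/def2-TZVP, give or take 0.8 kcal/mol in eight cases of ten; against a gap's 0.4 kcal/mol, a barrier's own median move is 6.8 kcal/mol: twice as much or more; these numbers leave aside how near either level comes to the truth.

The gap of this pair moves by 0.2 kcal/mol, which lies within the 0.8 kcal/mol that covers eight cases of ten; and the order stands: the lower barrier is the methyl member's at B3LYP-D3(BJ)/def2-SVP and at ωB97M-V/def2-TZVP.

How often such an estimate holds was counted on some computed cases of the class; for further cases it may hold less often.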